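Question: bond by bond, what does each of two computed reactions do, and how do the two stand against each other in the calculation?

`C[C:12](=O)[O:4][C:7](N)(O)[CH2:8][CH3:11]` is the starting structure of the first reaction, and `C=[C:5]([NH:13]N)[CH:9](N)[C:1]#N` is the starting structure of the second reaction.

Take the first reaction. Its starting molecule is built around C7, a carbon with four different substituents: an amino group, a hydroxyl group, an ethyl group and the oxygen O4. The ethyl group consists of the methylene carbon C8, bonded to C7, and the methyl carbon C11, and H11 is one of the three hydrogens on C11. O4 links C7 to C12, the carbonyl carbon of an acetyl group, which also holds a methyl group and a doubly bonded oxygen. Reading along the chain from C12 gives O4, C7, C8, C11 and H11, a row of six atoms with C12 at one end and H11 at the other.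

The right side of the drawing holds three molecules: `N[C:7](O)=[O:4]`, `[CH2:11]=[CH2:8]` and `C[CH:12]=O`. The product with C7 keeps the amino group and the hydroxyl group and has O4 as its carbonyl oxygen; it is carbamic acid. The product with C8 and C11 is ethene. The product with C12 is acetaldehyde, with the former H11 now on the carbonyl carbon. One bond forms in the step: C12-H11. Three bonds break: C11-H11, C7-C8 and C12-O4. C8-C11 rises to a double bond, and C7-O4 rises to a double bond. H11 passes from C11 to C12, and the row of atoms comes apart at two places, between C7 and C8 and between C12 and O4. At the transition state the reacting atoms form a ring of six atoms: C12, O4, C7, C8, C11 and H11. New at the end are a hydrogen on C12, a carbon-carbon double bond and a carbonyl group at C7; gone are the ethyl group and the ester link.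

Now the second reaction. Its starting molecule has a methylene group doubly bonded to C5. C5 also holds N13, the inner nitrogen of a hydrazine unit; N13 carries one hydrogen and a terminal amino group. The third neighbour of C5 is C9, a carbon with one hydrogen, an amino group and a cyano group, and C1 is the carbon of that cyano group.

The right side of the drawing holds two molecules: `C=[C:5]=[CH:9]N` and `N#[C:1][NH:13]N`. The product with C5 and C9 is an allene: C5 stands between two double bonds, one to the methylene carbon and one to C9, and the amino group stays on C9. The product with C1 and N13 keeps the nitrogen-nitrogen bond of the hydrazine unit and now has the cyano group on N13. One bond forms in the step: N13-C1. Two bonds break: C9-C1 and N13-C5. C9-C5 rises to a double bond. The cyano group passes from C9 to N13, with its triple bond drawn on both sides, and N13 parts from C5. At the transition state the reacting atoms form a ring of four atoms: N13, C5, C9 and C1. Every hydrogen stays on the atom that holds it on the left side of the drawing, including the one on N13. New at the end are the two adjacent double bonds at C5 and the bond from a nitrogen to the cyano carbon.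

Now the two drawings side by side. Each has one molecule on the left and more than one on the right, three in the first reaction and two in the second reaction. Each has exactly one bond that forms. In each a carbon-carbon single bond breaks, and in each a carbon-carbon single bond on the left is a double bond on the right. The differences are plain in the drawings. In the first reaction the atom that moves between two partners is a hydrogen; in the second reaction it is the carbon of a cyano group. The ring of reacting atoms holds six atoms in the first reaction and four in the second reaction. The first starting molecule holds three oxygen atoms and one nitrogen atom; the second holds four nitrogen atoms and no oxygen. Three bonds break in the first reaction, two in the second reaction.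

Read against each other, in the first reaction a hydrogen is among the atoms whose bonds form or break, in the second reaction none is; both start from one molecule and end as more than one; the two are paired because their electronic barriers lie within 5.0 kcal/mol, their heavy atoms within three, they share no molecule and are not of one class.

All barriers here stand at ωB97M-V/def2-TZVP on geometries from B3LYP-D3(BJ)/def2-SVP in the gas phase; each barrier is counted from the minimum at the reactant end of the path. A frequency calculation at B3LYP-D3(BJ)/def2-SVP gives the zero-point and thermal terms; the temperature is 298.15 K.

The first reaction's barrier in kcal/mol: electronic energy 90.3; with zero-point energy 85.6; enthalpy 85.5; free energy (harmonic, 1 atm) 86.3; free energy (low modes after Grimme, 1 M) 86.0.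

For the second reaction, in kcal/mol: 90.1 in electronic energy, 87.0 with zero-point energy, 87.1 as an enthalpy, 87.3 as a free energy (harmonic, 1 atm), 87.0 as a free energy (low modes after Grimme, 1 M).

The left side of each drawing holds one molecule. From 1 atm to 1 M neither free-energy barrier moves: in each reaction one species becomes one saddle point. Apart from the standard state, the last step moves the first reaction's barrier by -0.3 and the second's by -0.3 kcal/mol: the low modes' treatment after Grimme.

The two barriers lie within 1.0 kcal/mol of each other at both ends of the series, in electronic energy and in free energy (low modes after Grimme, 1 M). Step by step, the first reaction's barrier less the second's changes by -1.6 with zero-point energy, by -0.2 on the way to enthalpy, by +0.6 on the way to free energy and by 0.0 kcal/mol in the last step: together -1.2 kcal/mol, from +0.2 kcal/mol in electronic energy to -1.0 kcal/mol in free energy (low modes after Grimme, 1 M); a plus raises the first reaction's barrier against the second's. The largest of the four parts is that of zero-point energy; that step leads in 81 of every 100 pairs of this kind (a hydrogen at the changing bonds in one reaction alone; both from one molecule to more than one) drawn as this one is, computed alike, in which one step leads at all; the parts of zero-point energy and of the step to free energy have opposite signs. Adding zero-point energy moves the first reaction's barrier by -4.7 and the second reaction's by -3.1 kcal/mol: the first reaction's step is the lower by 1.6 kcal/mol.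

The bond C11-H11 sits at the methyl end of the ethyl group on C7. The first reaction has eleven modes above 2,500 cm-1 in the reactant and ten at the saddle point; the second has eight and eight; in both the first count equals the number of bonds to hydrogen atoms; the first reaction has one such mode fewer at its saddle point and one bond to hydrogen that breaks, C11-H11; the second reaction has none fewer and none that breaks.

Sorted into stretches of bonds to hydrogen and everything else, of the two zero-point steps the modes above 2,500 cm-1 give -4.3 in the first reaction and -0.7 kcal/mol in the second, 3.6 kcal/mol apart, the lower in the first reaction; all other modes together give -0.4 in the first and -2.4 kcal/mol in the second.

For the pair drawn at the start, with a moving hydrogen in one reaction and a moving cyano group in the other, as in 82 of 100 pairs of this kind, the reaction with a hydrogen among the atoms whose bonds form or break has the lower zero-point step; this share is counted over all pairs of the kind, and asks only which zero-point step is the lower. Stretches of bonds to hydrogen make up the modes above 2,500 cm-1; the first reaction's saddle point has one such stretch fewer than the reactant, that of the bond to hydrogen that breaks, and that stretch's zero-point energy comes off the barrier; of the 3.6 kcal/mol that the modes above 2,500 cm-1 put between the two zero-point steps, all other modes together take back 2.0 kcal/mol.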